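Look at the drawn structures with me: `c1ccc(cc1)COc1ccc2c([C@@H]([OH:8])CCC2)c1.c1n(C)cc[n+:4]1[C:9](=O)C.CC(C)[C:3]([O-:5])=O>>c1cc(ccc1)COc1cc2c(CCC[C@@H]2[O:8][C:9](=O)C)cc1.O=[C:3](C(C)C)[OH:5].n1(C)c[n:4]cc1`. The drawing shows an acyl transfer from an acyl imidazolium ion to an alcohol, with a carboxylate taking the proton.

What can you read off? The substrate carries a hydroxyl group, with O8 bonded to H8. In the acetyl methylimidazolium, the acetyl carbon C9 is bonded to the ring nitrogen N4, and that nitrogen bears the positive charge as drawn. The isobutyrate bears the negative charge on O5. So O8-C9 and H8-O5 form, while C9-N4 and O8-H8 break.

What would you make of this with no numbers at hand? The forecaster saw the drawings, the bonds that change, the method and the questions, but no number. The forecaster reasoned that ion pairing would stabilise the reactants and make the carboxylate less basic. The forecaster argued that a neutral azole leaving through a positively charged nitrogen should strongly activate the acyl carbon. The forecaster judged that the fused ring would not seriously obstruct the small, flat acetyl group. A real barrier should remain, since the partners would have to reorganise until O8 faced C9 with the carboxylate bound to H8.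

And the proton? The forecaster reasoned that H8 would have to move substantially for O8 to become nucleophilic enough to bond to C9. It reasoned that the cationic acyl group would stabilise the developing alkoxide character. The forecaster expected H8 to be shared between O8 and O5, leaning slightly toward the carboxylate.

Now for the calculation. Behind coordinates and energies stands the neural network potential OrbMol v2. The potential was fitted to ωB97M-V with def2-TZVPD. The electronic energies were corrected by a small network trained on similar steps at the potential's target DFT level. The zero is the path's first minimum, with gas-phase electronic energy; at the reactant end the molecules form a single complex.

What does the step release overall? The calculation arrives at a -24.2 kcal/mol reaction energy from start to end of the path, with the products still together as one complex. How high is the climb? This step has an activation barrier of 10.8 kcal/mol, and the blind forecast of 11.0 kcal/mol for the barrier turned out 0.2 kcal/mol too high. The start is one located arrangement of the partners, in one conformer, which need not be the lowest.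

How far has each bond changed at the saddle point? Wiberg bond orders are those of GFN2-xTB. On the acyl carbon you find an O8-C9 bond order of 0.35 at the transition state and a C9-N4 bond order of 0.83. The matching distances are O8-C9 at 1.92 Å at the transition state and C9-N4 at 1.51 Å in the transition structure. Compare the two outer pictures: the reactant has C9-N4 measuring 1.45 Å at the path's reactant end, and the product has O8-C9 at 1.34 Å at the path's product end. The carboxylate shows a C3-O5 bond order of 1.31 at the transition state. Around the proton you see an O8-H8 bond order of 0.52 and an H8-O5 bond order of 0.32.

Now the proton's distances. The calculation places O8-H8 at 1.00 Å at the reactant end. The saddle point shows an O8-H8 length of 1.13 Å at the transition state, and the guess of 1.22 Å for O8-H8 came out 0.09 Å too long. On the side of O5, the product has an H8-O5 distance of 0.98 Å at the path's product end. The optimised transition state has an H8-O5 length of 1.31 Å in the transition state, and the guess of 1.20 Å for H8-O5 came out 0.11 Å too short. Electronic energies contain no zero-point energy, while a hydrogen moves in this step. A hydrogen bond that is not drawn joins H8 to a carboxylate oxygen of the isobutyrate (one bond from C3) at the start. The drawing leaves out a hydrogen bond from the former H8 to N4, present at the end. At the end of this path the imidazole has left the carbon; a shallow tetrahedral adduct on the way is not ruled out at the reference level.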